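Which bonds change between which atoms in the step `COC(=O)[CH2:7][CH2:9][O:1][C:3](C(F)(F)F)=[O:8]>>COC(=O)[CH:7]=[CH2:9].FC(F)(F)[C:3](=[O:1])[OH:8]`, and what barrier does that step carry?

H7-O8 has to be made, and H7-C7 and C9-O1 have to be broken. As drawn, from left to right, this step is an ester pyrolysis (syn elimination of an acid from a carboxylic or carbonic ester).

The reactant `COC(=O)[CH2:7][CH2:9][O:1][C:3](=[O:8])C(F)(F)F` is an open-chain diester built on a chain of two carbons, C7 and C9. C7 carries H7, a second hydrogen and the methyl ester group. C9 carries two hydrogens and O1. O1 is the alkoxy oxygen of the other ester and links C9 to the acyl carbon C3. C3 carries O8 as its carbonyl oxygen, and it also carries a trifluoromethyl group. The hydrogen that has to move and the oxygen that has to part from the chain therefore stand on neighbouring carbons, C7 and C9. The atom that receives H7 is O8, which stands in the same acyl unit as O1.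

Five atoms of the chain and the acyl unit carry the remaining changes. C7-C9 rises to a double bond. O1-C3 rises to a double bond, and C3-O8 drops to a single bond. The two oxygens on C3 thereby exchange their roles: O1 is now the carbonyl oxygen, and O8 is a hydroxyl oxygen bearing the former H7. The step gives two molecules, the alkene `[CH2:9]=[CH:7]C(=O)OC`, methyl acrylate, and the acid `[O:1]=[C:3]([OH:8])C(F)(F)F`, trifluoroacetic acid. The methyl ester group and the trifluoromethyl group pass through unchanged. At the saddle point the reacting atoms H7, C7, C9, O1, C3 and O8 form a ring of six atoms, and the methyl ester's carbonyl group is s-cis to the forming C7-C9 double bond.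

On geometries from B3LYP-D3(BJ)/def2-SVP throughout: electronic energies in the gas phase, with barriers from the reactant at its lowest located minimum. This step's barrier reads 47.6 kcal/mol at M06-2X/def2-TZVP and 45.8 kcal/mol at ωB97M-V/def2-TZVP, a move by -1.8 kcal/mol. Among the 95 steps of its class computed alike the median move is -2.4 kcal/mol; between -2.8 kcal/mol and -1.7 kcal/mol lie eight of ten: this step lies inside that span. Add the class's median to a barrier at M06-2X/def2-TZVP: in eight of ten or more of these steps the sum lay within 0.7 kcal/mol of the barrier at ωB97M-V/def2-TZVP; on a next step of the class allow for as much. This step's own sum, 45.2 kcal/mol, misses its barrier at ωB97M-V/def2-TZVP by 0.6 kcal/mol: within the allowance; taken as it is, the barrier at M06-2X/def2-TZVP misses that at ωB97M-V/def2-TZVP by 1.8 kcal/mol; this step is one of the 95 steps counted.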